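Look at what changes in `C1[C@@H]2C[C@H:7]([C:8]#[N:4])N12>>C1[C@@H]2C[C@H:7]([N+:4]#[C-:8])N12`. N4-C7 forms and C8-C7 breaks. Which other reactions change the same two bonds, and what can they tell you about this one before you have touched it? Hold that question while we read the drawings.

The reactant is `[N:4]#[C:8][C@H:7]1C[C@H]2CN21`. C7 is a ring carbon, and it carries a cyano group through C8, with N4 at the outer end of the triple bond. The product is `[C-:8]#[N+:4][C@H:7]1C[C@H]2CN21`. Now C7 holds N4, the nitrogen is drawn with a positive formal charge, and C8 sits at the outer end with a negative one. What has happened to the bicyclic skeleton? As drawn, it is the same on both sides of the arrow. The two-atom unit has simply turned round on C7, so the nitrile has become an isonitrile. Which atoms take part at the saddle point? C7, C8 and N4, and the reacting atoms form a ring of three atoms there.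

How high is the climb? You need a convention before you hear an energy, and it is this: what follows is electronic energy at ωB97M-V/def2-TZVP on geometries from B3LYP-D3(BJ)/def2-SVP in the gas phase wherever nothing else is named, with each barrier counted from the minimum at the reactant end of the path. For the turning of the cyano group on C7 the calculation finds a barrier of 56.2 kcal/mol in electronic energy above the minimum at the reactant end of the path at ωB97M-V/def2-TZVP//B3LYP-D3(BJ)/def2-SVP in the gas phase. And where does the product end lie? The path closes with a reaction energy of 17.4 kcal/mol in electronic energy between the minima at the two ends of the path at ωB97M-V/def2-TZVP//B3LYP-D3(BJ)/def2-SVP in the gas phase.

Now back to the opening question. What do the members share?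

What makes these reactions one class: N4-C7 forms, and C8-C7 breaks; one reactant molecule; the data set of Grambow, Pattanaik and Green, computed anew at B3LYP-D3(BJ)/def2-SVP. Nothing else is shared by rule. The numbers of the class are counted over 49 of the reactions of this class from the data set of Grambow, Pattanaik and Green that we have computed anew, drawn by lot, each with a path of our own that joins its two ends.

Where do their barriers lie? The anchor is a median barrier of the class of 58.4 kcal/mol in electronic energy above the minimum at the reactant end of the path. Toward the bottom of the spread you find a 10th-percentile barrier of the class of 50.4 kcal/mol. What does the card say for our molecule when our molecule is taken out of the count? Here you have it in one clause: the class card's estimate of 58.4 kcal/mol for the barrier in electronic energy above the minimum at the reactant end of the path at ωB97M-V/def2-TZVP//B3LYP-D3(BJ)/def2-SVP in the gas phase, made without this reaction, came out 2.2 kcal/mol too high. How good is such a forecast over the counted reactions? Counted over them, the card carries a mean absolute error of 6.3 kcal/mol for the card's own estimate of the barrier in electronic energy (the median of the other members), each member left out in turn.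

The lengths come next. How far apart are the atoms of the forming bond at the saddle points of the class? The card shows a 10th-percentile N4-C7 length of 1.74 Å at the transition states of the class, a median N4-C7 length of 1.85 Å and a 90th-percentile N4-C7 length of 2.04 Å. For the breaking bond it has a 90th-percentile C8-C7 length of 2.01 Å. What does that give for our own case? For the forming bond, the class card's estimate of 1.85 Å for N4-C7 at the transition state, made without this reaction, came out 0.07 Å too short. For the breaking bond, the class card's estimate of 1.80 Å for C8-C7 at the transition state, made without this reaction, came out 0.04 Å too short. The optimised saddle point itself has lengths of 1.92 Å for N4-C7 and 1.84 Å for C8-C7 at the transition state. As for its place along the path, this is a central transition state.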